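Which bonds change in `CC(C)/[CH:2]=[S+:9]/[O-:1].CC(C)O[CH:8]=[CH2:5]>>CC(C)O[C@H:8]1[O:1][S:9][C@@H:2](C(C)C)[CH2:5]1`, what stands at each reacting atom, and how high is the barrier of the step? The step drawn here, read from left to right, is a 1,3-dipolar cycloaddition of a sulfine (a thiocarbonyl oxide) to an alkene.

Two bonds have to be made, C2-C5 and O1-C8. No bond is broken as drawn: C2-S9 drops to a single bond and C5-C8 drops to a single bond. S9-O1 is drawn as a single bond on both sides of the arrow, so the structures show no change there.

One partner, `CC(C)/[CH:2]=[S+:9]/[O-:1]`, is the sulfine, a chain of three atoms, C2, S9 and O1, with a double bond between C2 and S9, a formal positive charge on S9 and a formal negative charge on O1. C2, the carbon end of that chain, carries one hydrogen and an isopropyl group. O1, the other end, is bonded to S9 alone. The other partner, `[CH2:5]=[CH:8]OC(C)C`, is isopropyl vinyl ether, with a double bond between C5 and C8. C5 is the methylene end, with two hydrogens. C8 carries one hydrogen and the ether oxygen, which in turn bears an isopropyl group. The carbon end of the sulfine, C2, meets the methylene end C5, and the oxygen end O1 meets C8, the carbon that holds the ether oxygen.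

The product, `CC(C)O[C@@H:8]1[CH2:5][C@H:2](C(C)C)[S:9][O:1]1`, has a new ring of five members, O1, S9, C2, C5 and C8, and carries no formal charges. C2 and C8 are now stereocentres, each drawn with a defined configuration.

Both barriers are electronic energies in the gas phase, counted from the complex of the two partners, on geometries from B3LYP-D3(BJ)/def2-SVP. From the separated molecules this step's barrier at B3LYP-D3(BJ)/def2-SVP reads 1.3 kcal/mol; they first bind to a complex 8.6 kcal/mol below them, and from that complex the barriers here are counted. The depth of the complex is no sharp number here: in a double-zeta basis close partners borrow each other's basis functions, and that lowers both the complex and the transition state by a few kcal/mol against the separated molecules. This step's barrier is 9.9 kcal/mol at B3LYP-D3(BJ)/def2-SVP and 17.8 kcal/mol at ωB97M-V/def2-TZVP: it moves by +7.9 kcal/mol. Over 450 steps of the class, computed alike, that change has a median of +8.0 kcal/mol; its middle eight tenths run from +7.0 kcal/mol to +8.9 kcal/mol: this step lies inside that span. The barrier at B3LYP-D3(BJ)/def2-SVP with the class's median added came within 1.0 kcal/mol of the barrier at ωB97M-V/def2-TZVP in eight of ten or more of these steps: allow for as much on a next step of the class. For this step too the sum came within the allowance: 17.9 kcal/mol, 0.1 kcal/mol from its barrier at ωB97M-V/def2-TZVP; with nothing added the two barriers lie 7.9 kcal/mol apart; this step is itself among the 450 steps counted.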